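`CC[C:2](C)=[N+:5]=[N-:7].FC[C:1]#[CH:3]`

Five atoms make the ring I have to watch: C2, N5, N7, C1 and C3. I write out the ethyl member: `CC[C:2](C)=[N+:5]=[N-:7].FC[C:1]#[CH:3]>>CC[C@:2]1(C)[N:5]=[N:7][C:1](CF)=[CH:3]1`. C2 carries a methyl group and an ethyl group, and it is joined to N5, which is joined to N7. The partner `[CH:3]#[C:1]CF` has its triple bond between C1 and C3, and C1 carries the fluoromethyl group. Two bonds must form. C2 takes C3 as a new neighbour, and N7 takes C1. That closes the ring. C2-N5 drops to a single bond, and C1-C3 drops to a double bond.

Now the one change. The second member starts from `COC(=O)[C:2](C)=[N+:5]=[N-:7]`, with the same partner. The ethyl group on C2 has become a methoxycarbonyl group, and the methyl group stays. So the change sits directly on a reacting atom, one that receives a new bond. Nothing else differs.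

Two questions, then. How high is the barrier with each group? What differs at each transition state?

I take the energies now. Unless something else is named, an energy here is an electronic energy at ωB97M-V/def2-TZVP on geometries from B3LYP-D3(BJ)/def2-SVP in the gas phase and a barrier is counted from the separated molecules. With this one swap on C2, from the ethyl member to the methoxycarbonyl member the barrier in electronic energy above the separated molecules at ωB97M-V/def2-TZVP//B3LYP-D3(BJ)/def2-SVP in the gas phase goes up by 6.6 kcal/mol, from 7.7 kcal/mol to 14.3 kcal/mol.

I go to the transition states, and I start at the atom that carries the change. The bond to ask about is C2-C3. How long is it? C2-C3 at the transition state of the ethyl member, 2.22 Å, is longer than that bond at the transition state of the methoxycarbonyl member, 2.18 Å. How far has it come in bond order? Bond orders are Wiberg bond orders in the IAO basis, at B3LYP-D3(BJ)/def2-SVP. On that measure, the share of its change in bond order that C2-C3 has made at the transition state of the ethyl member, 28%, and that at the transition state of the methoxycarbonyl member, 32%, are about the same.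

Now the new bond at the opposite side of the ring, N7-C1. It stands two atoms away from C2, through N5. N7-C1 at the transition state of the methoxycarbonyl member, 2.31 Å, is shorter than that bond at the transition state of the ethyl member, 2.43 Å. Its bond order comes next: N7-C1 stands at 18% of its change in bond order at the transition state of the ethyl member, and N7-C1 stands at 23% of its change in bond order at the transition state of the methoxycarbonyl member.

Where do these saddle points stand on the path? The transition state is early in both members.

Where does the step end? I draw the ethyl product, `CC[C@@:2]1(C)[CH:3]=[C:1](CF)[N:7]=[N:5]1`. C2 is now a ring carbon with four single bonds, and N5 and N7 share a double bond in the ring. For the pair, the reaction energy in electronic energy between the separate, relaxed molecules of the two sides at ωB97M-V/def2-TZVP//B3LYP-D3(BJ)/def2-SVP in the gas phase for the methoxycarbonyl member, -51.2 kcal/mol, is higher than that for the ethyl member, -62.6 kcal/mol.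

I also look at the method that made the geometries, and there the barrier in electronic energy above the separated molecules at B3LYP-D3(BJ)/def2-SVP in the gas phase for the methoxycarbonyl member, 10.9 kcal/mol, is higher than that for the ethyl member, 4.7 kcal/mol.

One question remains. Does the N7-C1 distance at the transition state go along with the barrier in this pair?

In this pair the lower barrier in electronic energy above the separated molecules at ωB97M-V/def2-TZVP//B3LYP-D3(BJ)/def2-SVP in the gas phase goes with the longer N7-C1 distance at the transition state.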